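How does the step `N#Cc1ccc(-[c:9]2[n:2][s:1][c:7](=O)[o:8]2)cc1>>N#Cc1ccc([C:9]#[N+:2][S-:1])cc1.O=[C:7]=[O:8]` run along its path, and how high is its barrier? The reactant `N#Cc1ccc(-[c:9]2[n:2][s:1][c:7](=O)[o:8]2)cc1` is a five-membered ring. C9 carries the aryl ring with its para cyano group, and it is bonded to N2 and O8. C7 carries the exocyclic carbonyl oxygen and stands between S1 and O8, and S1 is bonded to N2. As drawn, two bonds break, C9-O8 and S1-C7. In `N#Cc1ccc([C:9]#[N+:2][S-:1])cc1`, C9 and N2 are drawn with a triple bond and S1 carries the negative charge, and the second product is `O=C=O`.

As drawn, from left to right, this step is a loss of carbon dioxide from a 1,3,4-oxathiazol-2-one to a nitrile sulfide.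

From the structures one would expect C9-O8 and S1-C7 to break in a single passage, with one transition state and no intermediate. The forecaster reasoned that S1-C7 was long and weak and would lengthen first. The forecaster pictured C7 relaxing toward the linear carbon dioxide as that bond stretched. C9-O8 should come second, since its loss would need the developing carbon-nitrogen triple bond as compensation. The forecaster reasoned that the stable carbon dioxide and the high-energy nitrile sulfide would partly offset each other, so the transition state should be central. The forecaster inferred a barrier from the heating that this loss of carbon dioxide would need.

For the path itself, barriers are counted from the minimum at the reactant end of the path; unless something else is named they are given in electronic energy, in the gas phase, at B3LYP-D3(BJ)/def2-SVP. For the two breaking bonds, by bond order is meant the Wiberg bond order in the IAO basis, by charge the IAO charge. The bonds to watch are C9-O8 and S1-C7: 2% into the stretch of the path in which the bonds change, the electronic energy at B3LYP-D3(BJ)/def2-SVP in the gas phase stands at 5.9 kcal/mol above the minimum at the reactant end of the path; C9-O8 is 1.44 Å long (bond order 0.97), S1-C7 is 1.86 Å long (0.96).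

Where does the transition state lie? The transition state comes at 50% of the stretch of the path in which the bonds change. The blind forecast that the transition state would be central does not hold: judged by how far the bond changes have come at the transition state, 63% on average (under 40% early, over 60% late), the transition state is late; the per cent of the stretch says where it lies on the way, which is another measure.

How high is the barrier? The calculation yields a barrier in electronic energy above the minimum at the reactant end of the path at ωB97M-V/def2-TZVP//B3LYP-D3(BJ)/def2-SVP in the gas phase that comes to 43.3 kcal/mol. Next to it stands a barrier in electronic energy above the minimum at the reactant end of the path at B3LYP-D3(BJ)/def2-SVP in the gas phase that comes to 34.9 kcal/mol. The blind forecast of 30.0 kcal/mol for the barrier in electronic energy above the minimum at the reactant end of the path at B3LYP-D3(BJ)/def2-SVP in the gas phase came out 4.9 kcal/mol too low.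

Do C9-O8 and S1-C7 change together or one after the other? C9-O8 is half changed at 34% of the stretch of the path in which the bonds change, and S1-C7 is half changed at 48% of that stretch. At the saddle point itself, at the transition state, S1-C7 is less advanced than C9-O8. For the sequence of the two bonds, the blind forecast that S1-C7 would change before C9-O8 along the path has the numbers leaning against it: they put C9-O8 ahead, though not by enough on every measure for a firm call. As for the overall shape, the forecast that the path would run in one stage holds: the path runs in one stage.

Back to C9-O8 and S1-C7: 76% into the stretch of the path in which the bonds change, the electronic energy at B3LYP-D3(BJ)/def2-SVP in the gas phase stands at 28.5 kcal/mol above the minimum at the reactant end of the path; C9-O8 is 2.28 Å long (bond order 0.07), S1-C7 is 2.49 Å long (0.23). At 76% of that stretch the path is not yet at its end: the energy there lies 19.8 kcal/mol above the minimum at the product end of the path. The calculation gives a reaction energy in electronic energy between the minima at the two ends of the path at B3LYP-D3(BJ)/def2-SVP in the gas phase that comes to 8.7 kcal/mol. B3LYP-D3(BJ)/def2-SVP puts this step's reaction energy too low: on the same geometries ωB97M-V/def2-TZVP gives +18.3 kcal/mol.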